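`c1ccc(Cc2cc[c:1]([N:2]=[N+:3]=[N-:7])[n:9]c2)cc1`

Start with what is bolted on. The azide group stands on C1 of a six-membered ring that holds one ring nitrogen, and right next to C1 in that ring is this nitrogen, N9. A benzyl group stands on the ring carbon three bonds from C1 in either direction, and its methylene carbon links the nitrogen-bearing ring to a phenyl ring. The reaction as drawn is `c1ccc(Cc2cc[c:1]([N:2]=[N+:3]=[N-:7])[n:9]c2)cc1>>c1ccc(Cc2cc[c:1]3[n:2][n:3][n:7][n:9]3c2)cc1`.

Read the azide from the ring outward. N2 is bonded to C1, N3 in the middle carries the formal plus charge, and N7 at the end carries the formal minus charge. N9 has two neighbours in the ring, C1 and a ring carbon bearing hydrogen, and it carries no formal charge. So N7 is three bonds out from C1 along the chain, and N9 is one bond from C1.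

One new bond joins these two ends: N9-N7 forms. As drawn, no other bond forms and none breaks, and every atom of `[N-:7]=[N+:3]=[N:2][c:1]1ccc(Cc2ccccc2)c[n:9]1` is still there in `c1ccc(Cc2cc[c:1]3[n:2][n:3][n:7][n:9]3c2)cc1`. The product has a five-membered ring made of C1, N2, N3, N7 and N9, which is four nitrogens and one carbon. C1 and N9 belong to both the new ring and the old six-membered one, so the two rings are fused, and N9 has three ring bonds. The formal charges of the azide are gone from the product as drawn. C1-N2, a single bond in the azide as drawn, gains double-bond character. The benzyl group carries none of these atoms, and no bond to it forms or breaks.

What does it cost to close this ring?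

No structure was relaxed in a solvent: each number there rests on single points at the gas-phase geometries and is set against the gas phase; energies are electronic, at B3LYP-D3(BJ)/def2-SVP, the barrier counted from the minimum at the reactant end of the path; 0.5 kcal/mol or less counts as about the same. For the closure of N7 onto N9, the calculation finds a barrier of 20.3 kcal/mol in the gas phase. The conductor-like model lowers the barrier by 1.5 kcal/mol in acetonitrile and lowers it by 0.7 kcal/mol in toluene. SMD lowers the barrier by 2.3 kcal/mol in acetonitrile and lowers it by 1.4 kcal/mol in toluene. The two continuum models part most for acetonitrile: SMD gives a barrier 0.8 kcal/mol lower than the conductor-like model. By charge is meant the IAO charge. The labelled atoms are C1 of the nitrogen-bearing ring, the azide nitrogens N2, N3 and N7, and the ring nitrogen N9; N9-N7 is the new bond, and the bond order changes at C1-N2 and N3-N7. The labelled atoms bear 0.37 e less charge, whatever its sign, at the transition state than at the reactant end of the path. In every 100 steps computed alike whose labelled atoms bear over 0.10 e less charge, signs aside, at the transition state, acetonitrile in the conductor-like model lowers the barrier in 31, raises it in 34 and leaves it about the same in 35: this step belongs to the 31 with the lower barrier; in SMD acetonitrile lowers this step's barrier.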